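Start with what the forecaster could see, and what not. It had the two drawn molecules, the product, the list of bonds that change, and the question. It had no length, no energy and no bond order from any calculation. You are in the same position for the next few minutes.

Who are the players? Partner A is `[CH2-:4][N+:7]#[C:3]C`, which bears C3, C4 and N7, and partner B is `[CH2:1]=[CH:6]SC`, which bears C1 and C6. The whole step is `C[C:3]#[N+:7][CH2-:4].CS[CH:6]=[CH2:1]>>CS[C@@H:6]1[CH2:4][N:7]=[C:3](C)[CH2:1]1`. Read it off the drawing: C3-C1 forms and C4-C6 forms, and a five-membered ring results. The methylthio group stands on C6, and C1 is the unsubstituted end of the double bond.

How did the forecaster get from there to numbers? The forecaster reasoned that a charge-separated three-atom partner of this kind is very reactive, so that the barrier should be low. It thought that the sulfur group pushes electron density toward C1, which should make C1 the nucleophilic end. The forecaster judged this alkene a poor match for a nucleophilic partner, and it expected the barrier to go up somewhat for that. Counting from the complex of the two molecules was expected to add a little on top.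

And the geometry? The forecaster expected C3 to engage C1 before the other pair of atoms meets. C4-C6 should then be the longer of the two contacts, since the forecaster thought that the substituent on C6 would delay that closure. The forecaster argued that two new single bonds are bought with two pi bonds and a charge-separated partner, so the step should release much energy. From that it inferred that the transition state would come early, with long partial bonds.

Now let the calculation speak, geometry first. At the optimised saddle point you find a C3-C1 distance of 2.34 Å at the transition state. The forecast of 2.20 Å for C3-C1 is 0.14 Å shorter than the calculated value and counts as a hit. What about the bond next to sulfur? There the structure has a C4-C6 distance of 2.52 Å. On this second contact, the forecast of 2.55 Å for C4-C6 is 0.03 Å longer than the calculated value and counts as a hit.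

How far have the bonds come at that point? A word on the yardstick before you read it: the bond orders are of Wiberg's kind, in the IAO basis and the charges are IAO charges, at B3LYP-D3(BJ)/def2-SVP. By that yardstick C3-C1 has made 28% of its change in bond order at the transition state, and C4-C6 has made 25% of its change in bond order. The calculation also returns a synchronicity of 0.96 at the transition state. Where on the path does the saddle point sit? The blind forecast that the transition state would be early holds: the saddle point is early.

You still need the energies, and they need a convention. Here it is: what follows is electronic energy with zero-point energy at ωB97M-V/def2-TZVP on geometries from B3LYP-D3(BJ)/def2-SVP in the gas phase wherever nothing else is named, with each barrier counted from the complex of the two partners. From one end of the path to the other you have a -68.1 kcal/mol reaction energy in electronic energy with zero-point energy between the minima at the two ends of the path at ωB97M-V/def2-TZVP//B3LYP-D3(BJ)/def2-SVP in the gas phase. What does it cost to bring the partners into shape? The 12.1 kcal/mol of electronic energy to distort partner A, the 4.3 kcal/mol of electronic energy to distort partner B and the electronic interaction energy of -10.6 kcal/mol between them add up to the barrier of 5.8 kcal/mol in electronic energy above the separated molecules at B3LYP-D3(BJ)/def2-SVP in the gas phase. How high is the climb that the forecaster was asked about? The computed answer is a barrier of 12.8 kcal/mol in electronic energy with zero-point energy above the complex of the two partners at ωB97M-V/def2-TZVP//B3LYP-D3(BJ)/def2-SVP in the gas phase. The blind forecast of 9.0 kcal/mol for the barrier in electronic energy with zero-point energy above the complex of the two partners at ωB97M-V/def2-TZVP//B3LYP-D3(BJ)/def2-SVP in the gas phase lies 3.8 kcal/mol under the calculated value.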